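Notes to self: `N[O:10][CH3:3].N[C:11]#[N:4]>>N/[C:11](=[N:4]/[CH3:3])[O:10]N` is the first reaction, `COC(=O)[N:6]=[C:8]=O.[CH4:1]>>COC(=O)[NH:6][C:8](=O)[CH3:1]` the second. Start with the named atoms of the first reaction, one at a time. C3 is the methyl carbon of methoxyamine, bonded to O10. O10 is the oxygen of that molecule, with C3 on one side and an amino nitrogen on the other. C11 is the nitrile carbon of cyanamide, and it carries an amino group. N4 is the nitrile nitrogen, joined to C11 by a triple bond and bonded to nothing else.

Now the labels of the second reaction. C1 is the carbon of methane. H1 is one of its four hydrogens, the one that moves. N6 is the isocyanate nitrogen, bonded on one side to the carbonyl carbon of a methyl ester group and on the other to C8 by a double bond. C8 is the isocyanate carbon, double-bonded to N6 and to an oxygen.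

Back to methoxyamine and cyanamide, and what has to change. C3-O10 breaks. C3-N4 forms, so the methyl group passes from the oxygen to the nitrile nitrogen. O10-C11 forms, so the oxygen, still holding its amino nitrogen, ends up on the nitrile carbon. C11-N4 drops to a double bond. In the drawn product C11 bears its original amino group, O10 and a double bond to N4, and N4 bears C3. Every hydrogen stays on the atom that carried it in the drawing. Six heavy atoms go in and six come out, all of them still present, only wired differently. The amino group on C11 and the amino nitrogen on O10 are spectators in the drawing.

Then methane and the isocyanate. C1-H1 breaks. N6-H1 forms, so the hydrogen passes from carbon to the isocyanate nitrogen. C1-C8 forms, a new carbon-carbon bond, and what remains of methane, now a methyl group, stands on C8. N6-C8 drops to a single bond. C8 keeps its oxygen, and with C1 that makes an acetyl group on N6. In the drawn product N6 carries the former H1, the ester carbonyl carbon and C8, so this nitrogen now has a carbonyl group on each side. The methyl ester group comes through untouched. Eight heavy atoms go in and eight come out.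

Laying the two drawings next to each other, the bookkeeping runs alike. In each, two bonds form, one breaks, and one multiple bond loses an order. In each, a group moves from one atom onto the far end of a multiple bond while the atom it left adds to the near end. At the transition state the reacting atoms form a ring of four atoms in each case. For methoxyamine and cyanamide that ring runs through C3, N4, C11 and O10. For methane and the isocyanate it runs through C1, C8, N6 and H1.

The contrasts are just as plain. The travelling group is a methyl group in one drawing and a lone hydrogen in the other. The bond that goes is carbon-oxygen in one and carbon-hydrogen in the other. The multiple bond that is opened starts as a triple bond in cyanamide and as a double bond in the isocyanate. The cyanamide product still has a carbon-nitrogen double bond, and the isocyanate product has a pair of carbonyl groups around its nitrogen.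

Across the two drawings, one or more of the bonds that form or break in the second reaction end at a hydrogen atom, in the first reaction none does; both start from two molecules and end as one; the two are paired because their electronic barriers lie within 5.0 kcal/mol, their heavy atoms within three, they share no molecule and are not of one class.

Each barrier is counted from the separated molecules; all stand at ωB97M-V/def2-TZVP on geometries from B3LYP-D3(BJ)/def2-SVP in the gas phase.

Temperature 298.15 K; zero-point and thermal terms from a frequency calculation at B3LYP-D3(BJ)/def2-SVP.

The barrier of the first reaction, kind by kind, in kcal/mol: 72.4 (electronic energy), 72.5 (with zero-point energy), 71.7 (enthalpy), 84.0 (free energy, harmonic, 1 atm), 82.1 (free energy, low modes after Grimme, 1 M).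

From electronic energy to free energy, the second reaction's barrier in kcal/mol reads 67.8 (electronic energy), 66.2 (zero-point energy added), 65.2 (enthalpy), 75.4 (free energy, harmonic, 1 atm), 73.7 (free energy, low modes after Grimme, 1 M).

At 298.15 K a move of the standard state from 1 atm to 1 M takes 1.9 kcal/mol (RT ln 24.46) off both free-energy barriers: two molecules become one saddle point in each reaction.

What is left of the last step once the standard state is set aside, 0.0 in the first reaction and +0.2 kcal/mol in the second, is the low modes' treatment after Grimme.

The first reaction's barrier is the higher in both: by 4.6 kcal/mol in electronic energy and by 8.4 kcal/mol in free energy (low modes after Grimme, 1 M), a gap wider by 3.8 kcal/mol.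

Zero-point energy gives +1.7, the step to enthalpy +0.2, the step to free energy +2.1 and the last step -0.2 kcal/mol to the first reaction's barrier less the second's; a plus raises the first reaction's barrier against the second's.

Of the four steps the step to free energy moves the gap most; among pairs of this kind (a hydrogen at the changing bonds in one reaction alone; both from two molecules to one) chosen as this one is, computed alike, in which one step leads at all, it is that step in 42 of every 100.

From enthalpy to free energy (harmonic, 1 atm) the first reaction's barrier shifts by +12.3 and the second reaction's by +10.2 kcal/mol; 2.1 kcal/mol lies between the two steps, and the higher one is the first reaction's.

The first reaction: translation +10.5, rotation +4.5, vibrations -2.7 kcal/mol: together the step of +12.3 kcal/mol from enthalpy to free energy (harmonic, 1 atm).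

The second reaction: translation +10.1, rotation +2.7, vibrations -2.6 kcal/mol: together the step of +10.2 kcal/mol from enthalpy to free energy (harmonic, 1 atm).

From the motion of whole molecules (translation and rotation) come 2.2 kcal/mol between the two steps, and 0.1 kcal/mol of that is taken back by the vibrations; the larger of the two differences comes from the motion of whole molecules in 82 of 100 pairs of this kind in which this step leads.

The zero-point step is the lower where a hydrogen is among the atoms whose bonds form or break, as in 67 of 100 pairs of this kind; here every pair of the kind is counted, whichever step leads, and only the two zero-point steps are compared.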